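Bonds to make and break in `CC[S:1]([CH2:7][CH3:3])=[N:6]C(=O)c1ccco1>>[CH2:3]=[CH2:7].CC[S:1][NH:6]C(=O)c1ccco1`: H3-N6 forms, H3-C3 breaks, C7-S1 breaks.

As drawn, from left to right, this step is a syn elimination of a sulfilimine over five centres, the nitrogen taking the beta hydrogen, giving an alkene and a sulfenamide.

In the reactant, sulfur S1 carries three groups: a plain ethyl group, the ethyl group that reacts, and N6 through a drawn double bond. In the reacting ethyl group, C7 is the methylene carbon on S1 and C3 is the terminal methyl carbon, with H3 as one of its three hydrogens. N6 has two neighbours, S1 and the carbonyl carbon of an acyl group, and bears no hydrogen. That carbonyl carbon is joined to a furan ring at the ring carbon next to the ring oxygen. Counted along the drawn bonds, N6 stands three bonds from C3, with C7 and S1 between them.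

New in the products: C3-C7 rises to a double bond, giving ethene, with two hydrogens on each of C3 and C7. S1 now bears the plain ethyl group and a drawn single bond to N6, and N6 now bears the former H3 beside S1 and the acyl group.

Both barriers count from the reactant at its lowest located minimum, at B3LYP-D3(BJ)/def2-SVP in the gas phase, with geometries and harmonic frequencies of that level; in this class one molecule passes through the saddle point.

At absolute zero the vibrations still hold energy, the zero-point energy; its change up to the saddle point corrects the electronic barrier.

On this step a correction of -3.9 kcal/mol links the electronic barrier, 23.9 kcal/mol, to the barrier with zero-point energy, 20.0 kcal/mol.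

In the 95 steps counted for this class the median correction is -3.7 kcal/mol, four in five from -3.9 kcal/mol to -3.5 kcal/mol; this step's correction lies at the lower end of that range.

The electronic barrier of a further step, lowered by 3.7 kcal/mol, estimates the barrier with zero-point energy; the margin, 0.2 kcal/mol, was enough for at least four in five counted steps.

Checked on this step itself: 20.2 kcal/mol from the rule, 20.0 kcal/mol from the calculation, a distance of 0.2 kcal/mol, inside the margin. With the geometries unchanged, a better level, ωB97M-V/def2-TZVP, gives this step an electronic barrier of 35.5 kcal/mol.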